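The question is how high the barrier of the step `CC[N+:5](=[CH2:7])[O-:2].C[C:3](CO)=[CH2:6]>>CC[N:5]1[CH2:7][CH2:6][C@:3](C)(CO)[O:2]1` stands, what length the two forming bonds have at the transition state and how that transition state looks.

The forecaster thought that both new bonds should form in a single transition state, and it expected that they might form unevenly. As drawn, from left to right, this step is a 1,3-dipolar cycloaddition of a nitrone to an alkene. Partner A is `[CH2:7]=[N+:5]([O-:2])CC`, which bears O2, N5 and C7, and partner B is `[CH2:6]=[C:3](C)CO`, which bears C3 and C6.

In the drawing, N5 carries the ethyl group, is double-bonded to C7 and is single-bonded to O2. C7 and C6 are both methylene ends. C3 carries the methyl group and the hydroxymethyl group. C7-C6 and O2-C3 are the new bonds, and the product is a five-membered ring of N5, C7, C6, C3 and O2. C7-N5 drops to a single bond, and C6-C3 drops to a single bond.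

The forecaster mistook C7 for the nucleophilic end, which in a nitrone is the oxygen, and reasoned that C7 would be small and would reach for C6, the unsubstituted end of the alkene. It expected O2 to reach for C3. The forecaster judged that the tertiary C3 should carry partial positive charge well, but that it should also be hard to approach. It reasoned that both effects should point the same way, so C7-C6 should be the shorter forming bond and O2-C3 the longer one at the transition state. The forecaster assumed that lost translational and rotational freedom would add to the electronic barrier even when counted from the complex of the two partners. The forecaster pictured a central transition state. It expected the two forming bonds to stand between van der Waals contact and their final lengths.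

Now the answer from the calculation. This is the exo transition state, with the reacting atoms in a ring of five. The optimised saddle point has a single imaginary frequency of 384i cm-1. Of the stretching of the two forming bonds in the imaginary mode, C7-C6 makes up 70%. The path runs in one stage.

For the carbon-carbon bond, the optimised structure has a C7-C6 distance of 2.12 Å at the transition state. The forecast of 2.15 Å for C7-C6 turned out 0.03 Å too long, which counts as a hit. The carbon-oxygen bond stands with an O2-C3 distance of 2.24 Å. The forecast of 2.35 Å for O2-C3 turned out 0.11 Å too long, which counts as a hit. The closed ring has a C7-C6 distance of 1.54 Å at the product end of the path and an O2-C3 distance of 1.47 Å.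

The bonding itself is the next question. Bond orders are Wiberg bond orders in the IAO basis and charges are IAO charges, at B3LYP-D3(BJ)/def2-SVP. The saddle point shows C7-C6 with a bond order of 0.43 at the transition state and O2-C3 with a bond order of 0.27. Within the partners, the same structure shows C7-N5 with a bond order of 1.37, C6-C3 with a bond order of 1.49 and N5-O2 with a bond order of 1.19. C7-C6 has covered 43% of the way to its product bond order, and O2-C3 has covered 30% of the way to its product bond order. The two forming bonds have made 37% of their change in bond order on average. The calculation assigns a synchronicity of 0.83 at the transition state. The blind forecast that the transition state would be central does not hold: this is an early transition state.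

The energetics come last. Here the level is ωB97M-V/def2-TZVP//B3LYP-D3(BJ)/def2-SVP in the gas phase, energies are told in free energy (low modes after Grimme, 1 atm) and a barrier is measured from the complex of the two partners, save where something else is named. Deforming the partners costs energy, and the electronic distortion energy of partner A at B3LYP-D3(BJ)/def2-SVP in the gas phase, 16.4 kcal/mol, is larger than that of partner B, 9.4 kcal/mol. Against that cost stands an electronic interaction energy of -26.0 kcal/mol between the two distorted partners at the transition state at B3LYP-D3(BJ)/def2-SVP in the gas phase. Across the whole step the calculation gives a -23.2 kcal/mol reaction energy at ωB97M-V/def2-TZVP//B3LYP-D3(BJ)/def2-SVP in the gas phase, in free energy (low modes after Grimme, 1 atm), between the minima at the two ends of the path. The climb comes out as a 19.2 kcal/mol barrier at ωB97M-V/def2-TZVP//B3LYP-D3(BJ)/def2-SVP in the gas phase, in free energy (low modes after Grimme, 1 atm), above the complex of the two partners. The blind forecast of 21.0 kcal/mol for the barrier in free energy (low modes after Grimme, 1 atm) above the complex of the two partners at ωB97M-V/def2-TZVP//B3LYP-D3(BJ)/def2-SVP in the gas phase turned out 1.8 kcal/mol too high, which counts as a hit.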